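Which bonds change in the step `CC(=O)O[C:5]1=[CH:8][CH:6]=[CH:3][C@:2]1(C)[CH:7]=O>>CC(=O)O[C:5]1=[C:2](C)[C@@H:3]([CH:7]=O)[CH:6]=[CH:8]1`, and what is the barrier of that step? C7-C3 has to form and C7-C2 has to break. The step drawn here, read from left to right, is a [1,5]-sigmatropic shift of an acyl group around a cyclopentadiene ring. The reactant is built on a five-membered carbon ring whose atoms, in ring sequence, are C2, C3, C6, C8 and C5. C3-C6 and C8-C5 are the two double bonds of this ring, while C6-C8 and C2-C5 are single bonds. C2 is the saturated ring atom: it carries a methyl group and a formyl group, whose carbon is C7, and with four different groups around it, it is a stereocentre. C3, C6 and C8 each bear one hydrogen, and C5 bears an acetoxy group through its oxygen. C3 is a direct ring neighbour of C2, so the formyl group moves by one ring position, from C2 to C3, and C7 keeps its hydrogen and its oxygen. Four ring bonds change their order in the same step. C2-C5 rises to a double bond and C6-C8 rises to a double bond. C3-C6 drops to a single bond and C8-C5 drops to a single bond. The acetoxy group stays on C5. The product is again a five-membered carbon ring, and what is new in it is C3 as its saturated atom and stereocentre, bearing the formyl group and one hydrogen, with C2 now a doubly bonded ring atom bearing the methyl group. The geometries come from B3LYP-D3(BJ)/def2-SVP; the barriers, electronic energies in the gas phase, count from the reactant at its lowest located minimum. This step's barrier is 13.8 kcal/mol at B3LYP/def2-SVP and 14.6 kcal/mol at B3LYP-D3(BJ)/def2-SVP: it moves by +0.8 kcal/mol. Over 136 steps of the class, computed alike, that change has a median of +0.4 kcal/mol; its middle eight tenths run from -0.3 kcal/mol to +1.2 kcal/mol: this step lies inside that span. A small median move, +0.4 kcal/mol: what counts on a next step of this class computed alike is the allowance, 0.8 kcal/mol around the barrier at B3LYP/def2-SVP with the median added: it held in eight of ten or more of these steps. On this step itself 13.8 kcal/mol with the median added gives 14.2 kcal/mol, 0.4 kcal/mol from the 14.6 kcal/mol at B3LYP-D3(BJ)/def2-SVP: within that allowance; without the median added the miss is 0.8 kcal/mol; this step is itself among the 136 steps counted.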